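`C[C:6](C)=[N+:5](c1ccco1)[BH3-:7]>>C[CH:6](C)[N:5](c1ccco1)[BH2:7]`

`C[C:6](C)=[N+:5](Cc1ccccc1)[BH3-:7]>>C[CH:6](C)[N:5](Cc1ccccc1)[BH2:7]`

Each of the two reactions drawn here, read from left to right, is a hydride shift from boron to carbon in the Lewis adduct of a borane and an imine.

The single change between the two structures is the group on N5: the 2-furyl member carries a 2-furyl group there, the benzyl member a benzyl group. The 2-furyl group is a five-membered ring of four carbons and one oxygen, attached through the ring carbon next to the oxygen. The benzyl group is a six-membered carbon ring on a methylene link. In the 2-furyl member a ring carbon is bonded directly to N5; in the benzyl member the methylene carbon is bonded to N5 and the ring stands beyond it. Each reactant is a neutral adduct: N5 bears a formal positive charge and is joined by a double bond to C6, which carries two methyl groups, and by a single bond to B7, which bears a formal negative charge and three hydrogens, H7 among them. In both reactions the B7-H7 bond breaks and the H7-C6 bond forms, and in the same step C6-N5 drops to a single bond. N5 keeps its three neighbours, so the varied group stands next to C6, which gains H7, and next to B7, which loses it. Each product is an uncharged aminoborane: N5 bears the varied group, an isopropyl group built on C6, and B7 with its two remaining hydrogens.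

Both kinds of energy are asked on one set of geometries, optimised at B3LYP-D3(BJ)/def2-SVP, with the harmonic frequencies from there; no lower barrier is named where the two lie within 1.0 kcal/mol; either member's barrier starts from the reactant at its lowest located minimum; the level and the medium stay the same throughout: B3LYP-D3(BJ)/def2-SVP, in the gas phase; 298.15 K and 1 atm, ideal gas, are the conditions of the free energies. The 2-furyl member's barrier stands at 23.2 kcal/mol and the benzyl member's at 27.2 kcal/mol in electronic energy; the 2-furyl member's is the lower by 4.0 kcal/mol. In free energy the calculation gives 22.7 kcal/mol for the 2-furyl member and 26.9 kcal/mol for the benzyl member; between the two lies a gap of 4.2 kcal/mol, the 2-furyl member being the lower. From electronic energy to free energy the 2-furyl member's barrier moves by -0.5 kcal/mol and the benzyl member's by -0.3 kcal/mol; taken as the benzyl member's barrier less the 2-furyl member's, the gap is +4.0 kcal/mol in electronic energy and +4.2 kcal/mol in free energy, a move of 0.2 kcal/mol. For the 115 pairs counted in this class, which 80 reactions make up, barriers move by 0.7 kcal/mol in the median, gaps by 0.6 kcal/mol, each taken without its sign; in eight of ten pairs the gap moves by 1.3 kcal/mol at most; of the 75 pairs whose gap is called in electronic energy, the order is kept in free energy by 66, turned round by none and too close to call for 9; this pair is among those counted. If a further pair of this class is in question, the estimate of the gap in free energy is the gap in electronic energy, to within 1.3 kcal/mol in eight cases of ten; a barrier by itself moves by 0.7 kcal/mol in the median, more than a gap (0.6 kcal/mol) but less than twice as far; what is counted is how the change of the kind of energy carries through a pair, not the error of the harmonic treatment. The gap of this pair moves by 0.2 kcal/mol, which lies within the 1.3 kcal/mol of eight in ten; and the order stands: the lower barrier is the 2-furyl member's in electronic energy and in free energy.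

How often such an estimate holds was counted on some computed cases of the class; for further cases it may hold less often.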